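In the reaction as drawn, `COC(=O)[C:5]1=[C:4](N(C)C(C)=O)[N:1](C)[C:2](=[O:10])[C:9]1=[O:7]>>COC(=O)[C:5](/[C:4](N(C)C(C)=O)=[N:1]/C)=[C:9]=[O:7].[C-:2]#[O+:10]`, a methyl group sits on N1, a methyl ester group on C5, and on C4 an amide nitrogen that carries a methyl group and an acetyl group. The step drawn here, read from left to right, is a loss of carbon monoxide from a pyrrole-2,3-dione to an imidoylketene. The reactant is a ring of five atoms, N1, C2, C9, C5 and C4, with a double bond between C4 and C5. C2 and C9 are neighbouring carbonyl carbons in that ring, C2 bearing O10 and C9 bearing O7. N1 is bonded to C2 on one side and to C4 on the other, and C5 stands between C4 and C9. Two bonds break, N1-C2 and C2-C9, and both belong to C2, the carbon that departs with O10 as `[C-:2]#[O+:10]`. In that small product C2-O10 rises to a triple bond, with a formal negative charge on C2 and a formal positive charge on O10. The other product, `C/[N:1]=[C:4](/[C:5](=[C:9]=[O:7])C(=O)OC)N(C)C(C)=O`, holds no ring. In it N1-C4 rises to a double bond, with N1 still bearing its methyl group and C4 its amide nitrogen. C5-C4 drops to a single bond, and C9-C5 rises to a double bond. C5 now bears the ester group, C4 and that double bond to C9, while C9, bonded to C5 and O7 alone, is the ketene carbon. The ester group, the acetyl group and the methyl groups appear unchanged on both sides of the drawn reaction. Barriers from the reactant at its lowest located minimum, in electronic energy, in the gas phase, on geometries optimised at B3LYP-D3(BJ)/def2-SVP. The barrier of this step: 44.1 kcal/mol at B3LYP-D3(BJ)/def2-SVP; 41.4 kcal/mol at ωB97M-V/def2-TZVP; the move, -2.7 kcal/mol. Among the 84 steps of its class computed alike the median move is -2.6 kcal/mol; between -3.9 kcal/mol and -1.6 kcal/mol lie eight of ten: this step lies inside that span. The barrier at B3LYP-D3(BJ)/def2-SVP with the class's median added came within 1.3 kcal/mol of the barrier at ωB97M-V/def2-TZVP in eight of ten or more of these steps: allow for as much on a next step of the class. For this step too the sum came within the allowance: 41.5 kcal/mol, 0.1 kcal/mol from its barrier at ωB97M-V/def2-TZVP.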